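Which bonds change in `CC(C)(C)O[C:1](=[CH2:3])[CH2:2][Se@@:6](C)=[O:7]>>CC(C)(C)O[C:1]([CH2:3][O:7][Se:6]C)=[CH2:2]`, and how high is the barrier of this step? In the reactant `[CH2:3]=[C:1]([CH2:2][Se@@:6](C)=[O:7])OC(C)(C)C`, the carbon C1 bears a tert-butoxy group through its oxygen, stands in a double bond to the methylene end C3, and is joined by a single bond to the methylene carbon C2. C2 carries the selenium atom Se6, which bears a methyl group and a double bond to the oxygen atom O7. As drawn, from left to right, this step is a [2,3]-sigmatropic rearrangement of an allylic sulfoxide or selenoxide (the Mislow-Evans type).

The three carbons C2, C1 and C3 make up the allyl unit, with selenium on C2 at one end and the unsubstituted methylene C3 at the other. The structure is drawn with a defined configuration at Se6 and with formal charges on none of its atoms. The tert-butoxy group stands on the central carbon of the unit, and the methyl group stands on selenium; neither of their bonds is among those that change.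

Between reactant and product, one bond forms and one breaks. C3-O7 forms, and C2-Se6 breaks. In the same step, C1-C2 rises to a double bond, C3-C1 drops to a single bond, and Se6-O7 drops to a single bond. At the saddle point, the reacting atoms C1, C2, Se6, O7 and C3 form a ring of five atoms.

The product `[CH2:2]=[C:1]([CH2:3][O:7][Se:6]C)OC(C)(C)C` has its methylene end at C2, and C3 now bears O7, which links it to Se6 with its methyl group.

Counted from the reactant at its lowest located minimum; in this class one molecule passes through the saddle point; all at B3LYP-D3(BJ)/def2-SVP in the gas phase, the geometries and harmonic frequencies too. Vibrations keep half a quantum each even at absolute zero: the zero-point energy; its change on the way to the saddle point goes into the barrier. This reaction's barrier: 13.4 kcal/mol in electronic energy, 12.8 kcal/mol with zero-point energy; the correction is -0.6 kcal/mol. Over 114 counted reactions of the class: a median of -0.7 kcal/mol, -1.0 kcal/mol to -0.5 kcal/mol for four in five. What to try on a further reaction of the class: take off 0.7 kcal/mol, allow a margin of 0.3 kcal/mol; at least four cases in five stayed inside that. What the median correction gives here, 12.7 kcal/mol, misses the computed 12.8 kcal/mol by 0.1 kcal/mol: inside the margin.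

How often such an estimate holds was counted on some computed cases of the class; for further cases it may hold less often.

On the same geometries the more reliable ωB97M-V/def2-TZVP gives this step an electronic barrier of 23.6 kcal/mol.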